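How far does the barrier of this step move between two levels of theory, and what should I allow for on a next step like it?

Let us begin with the drawing: `[CH:6]#[N+:2][CH2-:5].Brc1ccc([C:1]#[CH:8])cc1>>Brc1ccc([C:1]2=[CH:8][CH:6]=[N:2][CH2:5]2)cc1`. In the nitrile ylide, C6 carries one hydrogen and a triple bond to the positively charged N2, and on the other side of N2 sits C5, a methylene end with the negative charge. In the alkyne, the terminal carbon C8 carries one hydrogen, while the inner carbon C1 bears a benzene ring with a bromine para to the alkyne.

The step drawn here, read from left to right, is a 1,3-dipolar cycloaddition of a nitrile ylide to an alkyne.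

Two bonds form: C6-C8 links the two carbons that each carry one hydrogen, and C5-C1 links the methylene end to the carbon bearing the benzene ring. C8-C1 is a triple bond on the left of the drawing and a double bond on the right. The product holds a new five-membered ring of C1, C8, C6, N2 and C5, with a double bond from C6 to N2 and no formal charges.

On geometries from B3LYP-D3(BJ)/def2-SVP throughout: electronic energies in the gas phase, with barriers from the separated molecules. 5.6 kcal/mol at B3LYP-D3(BJ)/def2-SVP, 8.5 kcal/mol at ωB97M-V/def2-TZVP: this step's barrier moves by +2.9 kcal/mol between the two. The 143 steps of its class computed alike show +2.8 kcal/mol in the median for that change, eight of ten between +2.2 kcal/mol and +3.5 kcal/mol: this step lies inside that span. To estimate the barrier at ωB97M-V/def2-TZVP of a next step computed alike, take its barrier at B3LYP-D3(BJ)/def2-SVP, add the median of the class and keep 0.7 kcal/mol as allowance; eight of ten or more of the counted steps lay inside. Taken as it is, this step's barrier at B3LYP-D3(BJ)/def2-SVP misses the one at ωB97M-V/def2-TZVP by 2.9 kcal/mol; the sum with the median, 8.4 kcal/mol, is 0.1 kcal/mol off, within the allowance. This step is one of the 143 steps counted.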